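The step as drawn is `N#CC[N:9]=[N+:4]=[N-:8].COC(OC)/[CH:3]=[CH:5]/C>>COC(OC)[C@H:3]1[N:9](CC#N)[N:4]=[N:8][C@@H:5]1C`. On the left, N9 of the azide carries a cyanomethyl group, and N8 is the terminal nitrogen. On the alkene, C3 carries a carbon with two methoxy groups and C5 carries a methyl group. As drawn, from left to right, this step is a 1,3-dipolar cycloaddition of an azide to an alkene. Two bonds form, N9-C3 and N8-C5, and the product is a five-membered ring of three nitrogens and two carbons. C3-C5 and N4-N9 each drop to a single bond.

From these structures the forecaster reasoned that neither partner was strongly activated. The forecaster expected a barrier like that of an azide adding to a plain disubstituted alkene. Substitution at C3 and C5 was expected to raise that barrier a little, and the cyanomethyl group on N9 was expected to lower it slightly. The forecaster reasoned that the step would trade two pi bonds for two new sigma bonds and a ring, and that the product would lie below the reactants. The forecaster thought that a disubstituted alkene would release less energy than a strained or terminal one, and that the substituted product ring would also cost energy.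

The first question is how high the barrier stands. Here, unless something else is named, barriers are counted from the separated molecules and given in electronic energy, in the gas phase, at ωB97M-V/def2-TZVP//B3LYP-D3(BJ)/def2-SVP. The calculation gives a barrier that comes to 17.9 kcal/mol above the separated molecules, in electronic energy at ωB97M-V/def2-TZVP//B3LYP-D3(BJ)/def2-SVP in the gas phase. The blind forecast of 23.0 kcal/mol for the barrier in electronic energy above the separated molecules at ωB97M-V/def2-TZVP//B3LYP-D3(BJ)/def2-SVP in the gas phase lies 5.1 kcal/mol over the calculated value.

Each kind of energy that follows belongs to the same saddle point and keeps the same zero. Zero-point energy brings a barrier that comes to 19.1 kcal/mol above the separated molecules, in electronic energy with zero-point energy at ωB97M-V/def2-TZVP//B3LYP-D3(BJ)/def2-SVP in the gas phase. Then comes a barrier that comes to 18.5 kcal/mol above the separated molecules, in enthalpy at ωB97M-V/def2-TZVP//B3LYP-D3(BJ)/def2-SVP in the gas phase. Free energy is the next kind, with a barrier that comes to 32.5 kcal/mol above the separated molecules, in free energy (harmonic, 1 atm) at ωB97M-V/def2-TZVP//B3LYP-D3(BJ)/def2-SVP in the gas phase. Its low modes can be treated after Grimme, which leads to a barrier that comes to 33.2 kcal/mol above the separated molecules, in free energy (low modes after Grimme, 1 atm) at ωB97M-V/def2-TZVP//B3LYP-D3(BJ)/def2-SVP in the gas phase. The standard state is the reference concentration at which a free energy counts each species: a fixed pressure for a gas, a fixed molarity for a dissolved species. Those two values use the pressure standard state, and the next two use the molar one. The molar state brings a barrier that comes to 30.6 kcal/mol above the separated molecules, in free energy (harmonic, 1 M) at ωB97M-V/def2-TZVP//B3LYP-D3(BJ)/def2-SVP in the gas phase. Low modes after Grimme in that state give a barrier that comes to 31.3 kcal/mol above the separated molecules, in free energy (low modes after Grimme, 1 M) at ωB97M-V/def2-TZVP//B3LYP-D3(BJ)/def2-SVP in the gas phase.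

One choice remains: the zero of the count. The two partners form a complex, and the count can start there in place of the separated molecules. From that complex the calculation places a barrier that comes to 22.4 kcal/mol above the complex of the two partners, in electronic energy at ωB97M-V/def2-TZVP//B3LYP-D3(BJ)/def2-SVP in the gas phase. The same zero carries a barrier that comes to 25.1 kcal/mol above the complex of the two partners, in free energy (low modes after Grimme, 1 atm) at ωB97M-V/def2-TZVP//B3LYP-D3(BJ)/def2-SVP in the gas phase.

Last comes where the step leads. The step has a -28.8 kcal/mol reaction energy between the minima at the two ends of the path, in electronic energy at ωB97M-V/def2-TZVP//B3LYP-D3(BJ)/def2-SVP in the gas phase. It also has a -25.3 kcal/mol reaction energy between the minima at the two ends of the path, in electronic energy at B3LYP-D3(BJ)/def2-SVP in the gas phase. The calculation adds a -36.1 kcal/mol reaction energy between the separate, relaxed molecules of the two sides, in electronic energy at ωB97M-V/def2-TZVP//B3LYP-D3(BJ)/def2-SVP in the gas phase. The blind forecast of -27.0 kcal/mol for the reaction energy in electronic energy between the separate, relaxed molecules of the two sides at ωB97M-V/def2-TZVP//B3LYP-D3(BJ)/def2-SVP in the gas phase lies 9.1 kcal/mol over the calculated value.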